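Which bonds have to be made and broken in `C=CC[N:2]=[N+:8]=[N-:1].Fc1ccccc1[C:4]#[CH:7]>>C=CC[n:2]1[n:8][n:1][c:4](-c2ccccc2F)[cH:7]1`?

The step drawn here, read from left to right, is a 1,3-dipolar cycloaddition of an azide to an alkyne.

Two bonds form. N2-C7 joins the nitrogen that bears the allyl group to the alkyne carbon that bears hydrogen, and N1-C4 joins the bare terminal nitrogen to the alkyne carbon that bears the aryl ring. The drawing marks no bond as broken.

Now the two molecules. The azide is allyl azide, a chain of three nitrogens in the sequence N2, N8, N1. N2 is bonded to the methylene carbon of the allyl group, and that group ends in a carbon-carbon double bond. N8, the middle nitrogen, carries the formal positive charge, and N1 carries the formal negative charge. N2-N8 and N8-N1 are each drawn as a double bond in the azide and as a ring bond in the product.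

The alkyne is a terminal one, and C7-C4 is its triple bond in the drawing and a ring bond in the product. The aryl ring on C4 is a phenyl ring with a fluorine on the carbon next to the one bonded to C4.

The product is a triazole, a five-membered ring of three nitrogens and two carbons, and it carries no formal charge. Its two substituents stand on N2 and C4, with C7 between them.

As its zero a barrier has the separated molecules; the barriers told here are electronic energies, all at B3LYP-D3(BJ)/def2-SVP; a solvent model enters by single points alone, on the geometries optimised in the gas phase.

This step's barrier stands at 13.3 kcal/mol in the gas phase and at 14.3 kcal/mol in a conductor-like polarizable continuum model of toluene, and the shift is +1.0 kcal/mol.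

In the class as counted, 486 steps, the shifts centre on a median of +1.1 kcal/mol, with eight of ten inside +0.6 kcal/mol to +1.7 kcal/mol; this step, itself counted, lies within that span.

For a further step that belongs to this class, add 1.1 kcal/mol to the value in the gas phase, and the result estimates that step's barrier in the conductor-like model of toluene, in most cases within 0.6 kcal/mol, the farthest that the span runs from its median; what the margin covers is the shift's spread among the counted steps, not a model's error; with 0.6 kcal/mol of margin on 1.1 kcal/mol, eight cases of ten share the sign of the shift, while its size runs from +0.6 kcal/mol to +1.7 kcal/mol.

With this step's own numbers the rule reads 13.3 kcal/mol plus 1.1 kcal/mol, or 14.4 kcal/mol, and the calculation in the conductor-like model of toluene has 14.3 kcal/mol; the two lie 0.1 kcal/mol apart, inside the margin; without the 1.1 kcal/mol of the rule the gap is 1.0 kcal/mol.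

How often such an estimate holds was counted on some computed cases of the class; for further cases it may hold less often.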